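Look at the drawing and ask what each reacting atom carries: `COC(=O)[c:7]1c(=O)o[cH:9][cH:4][cH:1]1.CO/[CH:2]=[CH:3]/C>>COC(=O)[C@@:7]12C(=O)O[C@@H:9]([CH:4]=[CH:1]1)[C@H:3](C)[C@H:2]2OC`. As drawn, from left to right, this step is a Diels-Alder reaction of a 2-pyrone with an alkene. What sits on the ring? C7 bears the methyl ester group and stands next to the lactone carbonyl carbon. C9, at the other end of the reacting stretch, bears one hydrogen and is bonded to the ring oxygen. Between them lie C1 and C4, each with one hydrogen. The six-membered ring holds the double bonds C7-C1 and C4-C9, joined by the single bond C1-C4, and the lactone link runs from C7 round to C9. And the partner? It is an open-chain alkene: C2 bears a methoxy group, C3 a methyl group, each carbon has one hydrogen, and the two groups are drawn trans across C2-C3. Which bonds change? C7-C2 forms and C9-C3 forms. C2-C3 drops to a single bond, as do C7-C1 and C4-C9, and C1-C4 rises to a double bond. What is new in the product? A six-membered carbon ring, C7, C1, C4, C9, C3, C2, now shares C7 and C9 with the lactone ring. C7 now has four carbon neighbours and no hydrogen, and C9 bears its hydrogen, the ring oxygen, C4 and C3. Geometries from B3LYP-D3(BJ)/def2-SVP; on them electronic energies in the gas phase, barriers from the separated molecules. At B3LYP-D3(BJ)/def2-SVP this step's barrier is 10.7 kcal/mol, at ωB97M-V/def2-TZVP 15.2 kcal/mol: a move by +4.5 kcal/mol. In its class, 180 steps computed alike, the same change comes to +4.7 kcal/mol in the median and to between +3.9 kcal/mol and +6.2 kcal/mol in eight of ten: this step lies inside that span. The barrier at ωB97M-V/def2-TZVP of a next step computed alike is estimated by its barrier at B3LYP-D3(BJ)/def2-SVP with the class's median added, give or take 1.5 kcal/mol: the sum lay that near in eight of ten or more of the steps counted. With nothing added this step's barriers at B3LYP-D3(BJ)/def2-SVP and at ωB97M-V/def2-TZVP lie 4.5 kcal/mol apart; with the median added the sum reads 15.4 kcal/mol and misses by 0.2 kcal/mol: within the allowance. This step is itself among the 180 steps counted.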